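Frontier orbital energies open the analysis of the reaction `C1COC([C:6]#[CH:2])O1.C[S:5][OH:3]>>C[S@:5]([C:6](C1OCCO1)=[CH2:2])=[O:3]`; partner A is `[CH:2]#[C:6]C1OCCO1`, which bears C2 and C6, and partner B is `C[S:5][OH:3]`, which bears O3, S5 and H3. The filled frontier levels are the HOMO of partner A at -7.3 eV at B3LYP-D3(BJ)/def2-SVP and the HOMO of partner B at -6.1 eV at B3LYP-D3(BJ)/def2-SVP. The empty ones are the LUMO of partner A at 0.6 eV at B3LYP-D3(BJ)/def2-SVP and the LUMO of partner B at -0.1 eV at B3LYP-D3(BJ)/def2-SVP. Which pairing of a filled orbital on one partner with an empty orbital on the other has the narrower gap? The gap from the HOMO of partner A to the LUMO of partner B at B3LYP-D3(BJ)/def2-SVP, 7.2 eV, is larger than the gap from the HOMO of partner B to the LUMO of partner A at B3LYP-D3(BJ)/def2-SVP, 6.7 eV.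

The step drawn here, read from left to right, is a syn addition of a sulfenic acid to an alkyne over five centres, giving the vinyl sulfoxide.

The drawn structures fix what has to change. Partner A carries a five-membered ring with two oxygen atoms. That ring is attached at C6, and C2 is the alkyne carbon that bears a hydrogen. In partner B, S5 carries a methyl group and O3, and O3 carries H3. Two bonds form, C6-S5 and C2-H3, and O3-H3 breaks. The triple bond C2-C6 drops to a double bond, and the single bond S5-O3 rises to a double bond. Does all of this happen in a single passage, or does the path pause at an intermediate? The path runs in one stage.

How far has each bond travelled at the saddle point? The optimised structure has lengths of 1.57 Å for C2-H3 and 2.32 Å for C6-S5 and 1.09 Å for O3-H3 at the transition state. The new bonds end as C2-H3 at 1.10 Å at the product end of the path and C6-S5 at 1.83 Å, and the breaking bond starts as O3-H3 at 0.97 Å at the reactant end of the path. For the bonding picture, charges are IAO charges and bond orders are Wiberg bond orders in the IAO basis, at B3LYP-D3(BJ)/def2-SVP. C2-H3 stands at 28% of its change in bond order at the transition state, C6-S5 stands at 45% of its change in bond order, and O3-H3 stands at 29% of its change in bond order. Which of these bonds has come furthest? At the transition state, C6-S5 is further along than C2-H3, and at the transition state, C6-S5 is further along than O3-H3. For the two bonds at the migrating hydrogen, O3-H3 and C2-H3 are about equally far along at the transition state, and along the path O3-H3 and C2-H3 change together. Across the whole set, the three forming and breaking bonds have made 34% of their change in bond order on average at the transition state, and this is an early transition state.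

Which partner gives electrons on the way there? Partner B has given up 0.21 e of charge at the transition state, and partner A has taken up 0.21 e of charge at the transition state. At sulfur the calculation has S5 with a charge of 0.32 e at the reactant end of the path and S5 with a charge of 0.62 e at the transition state. At the carbon that receives the hydrogen it has C2 with a charge of -0.20 e at the reactant end of the path and C2 with a charge of -0.35 e at the transition state.

How high is the climb, and where does the step end? For the energies, read every energy as electronic energy at ωB97M-V/def2-TZVP on geometries from B3LYP-D3(BJ)/def2-SVP in the gas phase unless the sentence names something else, and every barrier as measured from the complex of the two partners. The computed climb is a 15.2 kcal/mol barrier above the complex of the two partners, in electronic energy at ωB97M-V/def2-TZVP//B3LYP-D3(BJ)/def2-SVP in the gas phase. The step ends with a -28.4 kcal/mol reaction energy between the minima at the two ends of the path, in electronic energy at ωB97M-V/def2-TZVP//B3LYP-D3(BJ)/def2-SVP in the gas phase.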